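Picture what the forecaster had to work with: two drawn molecules, the list of bonds that change, and the question. It had no geometry, no energy and no bond order. You are in the same position for the next few minutes, so look at the drawings with me.

Partner A is `CC[c:8]1[cH:4][cH:7][cH:5]o1`, which bears C4, C5, C7 and C8, and partner B is `[CH2:9]=[C:6](C)C=O`, which bears C6 and C9. The whole step, with labels, is `CC[c:8]1o[cH:5][cH:7][cH:4]1.C[C:6](C=O)=[CH2:9]>>CC[C@:8]12O[C@H:5]([CH:7]=[CH:4]1)[CH2:9][C@@:6]2(C)C=O`. What can you read off it? Partner A is a five-membered ring with one oxygen, and C8 bears an ethyl group while C5 bears only a hydrogen. In partner B, C6 carries a methyl group and an aldehyde group, and C9 is a plain methylene end. C8-C6 forms and C5-C9 forms, and the ring oxygen ends up as a bridge in the product. In the drawings C4-C7 rises to a double bond, while C6-C9 drops to a single bond.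

Now the reasoning from the structures alone. The forecaster reasoned that partner A would give up the special stability of its ring, and it expected the barrier to come mainly from that loss. The forecaster thought the aldehyde group would pull density out of the alkene, so that C9 should be the carbon readiest to accept a bond. It reasoned that the ethyl group would push density across the ring toward C5. The best match was therefore expected between C5 and C9, and that bond should be short at the transition state. C8 and C6 would both end up with four carbon or oxygen neighbours, and the forecaster expected their bond to stay long at that point. What about the position of the transition state along the path? The forecaster argued that the release of energy would be mild, and it pictured one bond developed and the other not, so it guessed a central transition state.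

Turn to the calculation, and begin with geometry. The reacting atoms form a ring of six atoms at the saddle point, in the exo arrangement, with the aldehyde carbonyl group s-cis to the C6-C9 double bond. How far apart are the substituted carbons there? The optimised saddle point has a C8-C6 distance of 2.80 Å at the transition state. On that distance, the forecast of 2.80 Å for C8-C6 came out exactly right, which counts as a hit. And the unsubstituted ends? The same structure shows a C5-C9 distance of 1.82 Å. The forecast of 2.05 Å for C5-C9 came out 0.23 Å too long.

Lengths are one yardstick; bond orders are another. A word on terms: by bond order is meant the Wiberg bond order in the IAO basis, by charge the IAO charge, at B3LYP-D3(BJ)/def2-SVP. In the calculation, C5-C9 stands at 64% of its change in bond order at the transition state, and C8-C6 stands at 17% of its change in bond order. Which way has charge moved between the two molecules? You find that partner A has given up 0.24 e of charge at the transition state. Now average over the pair of new bonds: the two forming bonds have made 41% of their change in bond order on average at the transition state. As to where the saddle point lies on the path, the blind forecast that the transition state would be central holds: the transition state is central.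

Only the energy is left, and you need the convention before any value: barriers are counted from the separated molecules; unless something else is named they are given in electronic energy, in the gas phase, at ωB97M-V/def2-TZVP//B3LYP-D3(BJ)/def2-SVP. What does the step return overall? The computed result is a reaction energy in electronic energy between the separate, relaxed molecules of the two sides at ωB97M-V/def2-TZVP//B3LYP-D3(BJ)/def2-SVP in the gas phase that comes to -11.0 kcal/mol. How high is the climb? The saddle point stands for a 20.8 kcal/mol barrier in electronic energy above the separated molecules at ωB97M-V/def2-TZVP//B3LYP-D3(BJ)/def2-SVP in the gas phase. For that height, the blind forecast of 21.5 kcal/mol for the barrier in electronic energy above the separated molecules at ωB97M-V/def2-TZVP//B3LYP-D3(BJ)/def2-SVP in the gas phase came out 0.7 kcal/mol too high, which counts as a hit.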